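Two molecules meet in `C1C[N+:1]([O-:4])=[CH:8]C1.N#CC[C:2]#[CH:9]>>N#CC[C:2]1=[CH:9][C@H:8]2CCC[N:1]2[O:4]1`. In `[O-:4][N+:1]1=[CH:8]CCC1`, a five-membered ring holds N1, which carries the formal positive charge and is bonded to O4, the atom with the formal negative charge. N1 is double-bonded to C8, a ring carbon that bears one hydrogen. In `[CH:9]#[C:2]CC#N`, the triple bond joins C9, a terminal carbon with one hydrogen, to C2, which bears a methylene group that leads on to the cyano group. Two bonds form, C8-C9 and O4-C2, while C8-N1 drops to a single bond and C9-C2 drops to a double bond. The product `N#CC[C:2]1=[CH:9][C@H:8]2CCC[N:1]2[O:4]1` holds a new five-membered ring made of N1, O4, C2, C9 and C8.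

As drawn, from left to right, this step is a 1,3-dipolar cycloaddition of a nitrone to an alkyne.

The forecaster reasoned that the methylene group would keep the cyano group out of conjugation with the triple bond, and that the inductive pull of that group would drain the alkyne only slightly. It thought that the cyclic nitrone would be somewhat more reactive than an acyclic one. It also judged that neither partner would carry strong electronic activation. It concluded that the barrier would be close to that of a plain alkylacetylene, trimmed only a little by the cyano group. For the reaction energy, the forecaster reasoned that two sigma bonds would replace two pi bonds, and that one alkene would remain in the new ring. It expected the step to be exothermic, more so than with an alkene partner.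

For the numbers, energies are given in electronic energy at ωB97M-V/def2-TZVP//B3LYP-D3(BJ)/def2-SVP in the gas phase and a barrier is counted from the separated molecules, unless something else is named. The calculation places this saddle point at an 8.7 kcal/mol barrier at ωB97M-V/def2-TZVP//B3LYP-D3(BJ)/def2-SVP in the gas phase, in electronic energy, above the separated molecules. As to the height of this barrier, the blind forecast of 15.0 kcal/mol for the barrier in electronic energy above the separated molecules at ωB97M-V/def2-TZVP//B3LYP-D3(BJ)/def2-SVP in the gas phase came out 6.3 kcal/mol too high.

The same saddle point can be quoted in other kinds of energy. The series opens with a 9.9 kcal/mol barrier at ωB97M-V/def2-TZVP//B3LYP-D3(BJ)/def2-SVP in the gas phase, in electronic energy with zero-point energy, above the separated molecules. Next comes a 9.3 kcal/mol barrier at ωB97M-V/def2-TZVP//B3LYP-D3(BJ)/def2-SVP in the gas phase, in enthalpy, above the separated molecules. The free energy then stands as a 22.2 kcal/mol barrier at ωB97M-V/def2-TZVP//B3LYP-D3(BJ)/def2-SVP in the gas phase, in free energy (harmonic, 1 atm), above the separated molecules.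

In the treatment of low modes after Grimme, the entropy of each vibration lies between that of a harmonic oscillator and that of a free rotor, the softer vibrations lying closer to the rotor, while zero-point energy and enthalpy stay harmonic. That treatment yields a 23.0 kcal/mol barrier at ωB97M-V/def2-TZVP//B3LYP-D3(BJ)/def2-SVP in the gas phase, in free energy (low modes after Grimme, 1 atm), above the separated molecules. The standard state is the remaining variable, and the harmonic treatment then yields a 20.4 kcal/mol barrier at ωB97M-V/def2-TZVP//B3LYP-D3(BJ)/def2-SVP in the gas phase, in free energy (harmonic, 1 M), above the separated molecules. The low-mode treatment on the same footing yields a 21.1 kcal/mol barrier at ωB97M-V/def2-TZVP//B3LYP-D3(BJ)/def2-SVP in the gas phase, in free energy (low modes after Grimme, 1 M), above the separated molecules.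

The level of theory is the next variable. Keeping the structures of the saddle point and of the minima on both sides as B3LYP-D3(BJ)/def2-SVP gave them, the barrier in electronic energy above the separated molecules in the gas phase is 4.3 kcal/mol at B3LYP-D3(BJ)/def2-SVP, 10.7 kcal/mol at B3LYP/6-31G(d), 5.8 kcal/mol at M06-2X/6-31G(d), 11.3 kcal/mol at ωB97X-D/def2-TZVP and 8.7 kcal/mol at ωB97M-V/def2-TZVP. Level by level, set against B3LYP-D3(BJ)/def2-SVP, B3LYP/6-31G(d)//B3LYP-D3(BJ)/def2-SVP raises the barrier, counted from the separated molecules, by 6.4 kcal/mol; both barriers are in electronic energy in the gas phase. In the same comparison, set against B3LYP-D3(BJ)/def2-SVP, M06-2X/6-31G(d)//B3LYP-D3(BJ)/def2-SVP raises the barrier, counted from the separated molecules, by 1.5 kcal/mol; both barriers are in electronic energy in the gas phase. The third comparison is that set against B3LYP-D3(BJ)/def2-SVP, ωB97X-D/def2-TZVP//B3LYP-D3(BJ)/def2-SVP raises the barrier, counted from the separated molecules, by 7.0 kcal/mol; both barriers are in electronic energy in the gas phase.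

The path ends in the product. The step has a reaction energy of -42.5 kcal/mol at ωB97M-V/def2-TZVP//B3LYP-D3(BJ)/def2-SVP in the gas phase, in electronic energy, between the minima at the two ends of the path. The geometry's own method gives a reaction energy of -38.7 kcal/mol at B3LYP-D3(BJ)/def2-SVP in the gas phase, in electronic energy, between the minima at the two ends of the path. The step also has a reaction energy of -54.5 kcal/mol at ωB97M-V/def2-TZVP//B3LYP-D3(BJ)/def2-SVP in the gas phase, in electronic energy, between the separate, relaxed molecules of the two sides. The blind forecast of -40.0 kcal/mol for the reaction energy in electronic energy between the separate, relaxed molecules of the two sides at ωB97M-V/def2-TZVP//B3LYP-D3(BJ)/def2-SVP in the gas phase came out 14.5 kcal/mol too high.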